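`C[C:2](C)(/[CH:5]=[CH:4]/[N+](=O)[O-])[O:1][C:8]#[N:3]`

A: Start with the groups. C2 carries two methyl groups and the oxygen O1. O1 links C2 to C8, the carbon of the cyano group, which is bonded to N3. C5 and C4 share the double bond, and C4 carries the nitro group. The step as drawn is `C[C:2](C)(/[CH:5]=[CH:4]/[N+](=O)[O-])[O:1][C:8]#[N:3]>>C[C:2](C)=[CH:5][C@@H:4]([N+](=O)[O-])[N:3]=[C:8]=[O:1]`.

B: What class is that?

A: The step drawn here, read from left to right, is a [3,3]-sigmatropic rearrangement of an allylic cyanate or thiocyanate to an isocyanate or isothiocyanate.

B: Which bonds change?

A: N3-C4 forms and O1-C2 breaks. C5-C4 drops to a single bond, N3-C8 drops to a double bond, and C2-C5 and O1-C8 rise to double bonds. The reacting atoms form a ring of six atoms at the transition state.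

B: What would one expect from the structures alone?

A: The forecaster reasoned that the tertiary C2 should hold a weak carbon-oxygen bond. It mistook C4 for the electrophilic end, which in this nitroalkene is C5, reasoning that the nitro group should make C4 electron poor for the incoming nitrogen. The forecaster concluded that this should bring the barrier below that of a plain allyl cyanate.

B: And the energy of the reaction?

A: The forecaster expected a clear release of energy from the change of cyanate to isocyanate and from the more substituted alkene. It also expected the lost conjugation of the nitro group with the alkene to take back part of that.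

B: So how high is the climb?

A: The level is ωB97M-V/def2-TZVP//B3LYP-D3(BJ)/def2-SVP in the gas phase, the energies are given in electronic energy and a barrier is counted from the reactant at its lowest located minimum, unless something else is named. The calculation finds a barrier of 21.1 kcal/mol at ωB97M-V/def2-TZVP//B3LYP-D3(BJ)/def2-SVP in the gas phase, in electronic energy, above the reactant at its lowest located minimum. The blind forecast of 18.0 kcal/mol for the barrier in electronic energy above the reactant at its lowest located minimum at ωB97M-V/def2-TZVP//B3LYP-D3(BJ)/def2-SVP in the gas phase proved 3.1 kcal/mol too low.

B: What do other levels give on the same geometries?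

A: On the geometries optimised at B3LYP-D3(BJ)/def2-SVP, the saddle point's and those of the minima on both sides, the barrier in electronic energy above the reactant at its lowest located minimum in the gas phase comes to 14.9 kcal/mol at B3LYP-D3(BJ)/def2-SVP, 25.3 kcal/mol at M06-2X/6-31G(d), 22.2 kcal/mol at ωB97X-D/def2-SVP, 20.7 kcal/mol at ωB97X-D/def2-TZVP and 21.1 kcal/mol at ωB97M-V/def2-TZVP.

B: And the shifts against the level of the geometries?

A: To begin, in electronic energy in the gas phase, the change from B3LYP-D3(BJ)/def2-SVP to M06-2X/6-31G(d)//B3LYP-D3(BJ)/def2-SVP raises the barrier, counted from the reactant at its lowest located minimum, by 10.4 kcal/mol. Next, in electronic energy in the gas phase, the change from B3LYP-D3(BJ)/def2-SVP to ωB97X-D/def2-SVP//B3LYP-D3(BJ)/def2-SVP raises the barrier, counted from the reactant at its lowest located minimum, by 7.3 kcal/mol. Finally, in electronic energy in the gas phase, the change from B3LYP-D3(BJ)/def2-SVP to ωB97X-D/def2-TZVP//B3LYP-D3(BJ)/def2-SVP raises the barrier, counted from the reactant at its lowest located minimum, by 5.8 kcal/mol.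

B: Where does the step lead?

A: The path has a reaction energy of -27.6 kcal/mol at ωB97M-V/def2-TZVP//B3LYP-D3(BJ)/def2-SVP in the gas phase, in electronic energy, between the minima at the two ends of the path. It also has a reaction energy of -32.7 kcal/mol at B3LYP-D3(BJ)/def2-SVP in the gas phase, in electronic energy, between the minima at the two ends of the path. The step shows a reaction energy of -26.3 kcal/mol at ωB97M-V/def2-TZVP//B3LYP-D3(BJ)/def2-SVP in the gas phase, in electronic energy, between the reactant and the product, each at its lowest located minimum. The blind forecast of -18.0 kcal/mol for the reaction energy in electronic energy between the reactant and the product, each at its lowest located minimum at ωB97M-V/def2-TZVP//B3LYP-D3(BJ)/def2-SVP in the gas phase proved 8.3 kcal/mol too high.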